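What are the bond lengths at the transition state of the step `C(C(C)(C)C)[N:4]1CCc2c(cccc2Oc2c(NC(=O)Nc3ccc(OC(F)(F)F)cc3)cccn2)C1.[CH3:1][Cl:5]>>CC(C)(C)C[N@+:4]1([CH3:1])CCc2c(cccc2Oc2ncccc2NC(=O)Nc2ccc(OC(F)(F)F)cc2)C1.[Cl-:5]`, and how high is its barrier?

N4 carries the neopentyl group and two ring carbons, and one of those ring carbons is a methylene bonded directly to the benzene ring. C1 is a methyl carbon with three hydrogens and Cl5 as its neighbours. The ether oxygen on the benzene ring and the urea beyond it are bonded to neither reacting atom. The new bond N4-C1 forms and C1-Cl5 breaks. In the product N4 has four carbon substituents and a positive formal charge, and Cl5 is a chloride anion. As drawn, the step is a displacement of halide from an alkyl halide by a tertiary amine.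

The forecaster reasoned that three alkyl substituents make N4 a good nucleophile. It expected only a small cost from the neopentyl group because the branching sits one carbon away from the nitrogen. The forecaster thought the large aromatic framework should help the growing dipole, and it judged that this help and that cost roughly cancel. The forecaster reasoned that a trialkylamine should lie toward the lower end of the range for simple amines. It also reasoned that the two neutral partners must build up a separated charge pair. The forecaster expected a fairly late transition state with much of the charge transferred. It expected C1-Cl5 to be strongly stretched, and it expected N4-C1 to remain longer than its final value.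

How long are the two bonds? The calculated structures have a C1-Cl5 distance of 1.79 Å at the start of the path and an N4-C1 distance of 1.50 Å at the path's product end. The saddle point shows 1.94 Å for N4-C1 and 2.36 Å for C1-Cl5 at the transition state. On the forming bond, the guess of 1.97 Å for N4-C1 was 0.03 Å too long. The forecast of 2.38 Å for C1-Cl5 came out 0.02 Å too long. The computed structure has an angle N4-C1-Cl5 of 177° in the transition state.

Charges and Wiberg bond orders were taken from GFN2-xTB. The two bonds come out as N4-C1 with a bond order of 0.43 at the saddle point and C1-Cl5 with a bond order of 0.48.

How high is the climb? Barriers count from the complex of both partners, as gas-phase electronic energy, except where stated. Structures and energies stem from the neural network potential OrbMol v2. The calculation arrives at a barrier that comes to 36.7 kcal/mol. The blind forecast of 25.0 kcal/mol for the barrier came out 11.7 kcal/mol too low. The path started from one starting conformer. The potential was fitted to ωB97M-V/def2-TZVPD.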